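In `FC(F)(F)[C:4]#[N+:7][O-:2].O=C1C=C(F)C(=O)[CH:6]=[CH:3]1>>O=C1C=C(F)C(=O)[C@H:6]2[C:4](C(F)(F)F)=[N:7][O:2][C@@H:3]12`, a trifluoromethyl group sits on C4, the carbon of the nitrile oxide, and a carbonyl carbon sits next to each of the alkene carbons C3 and C6. As drawn, from left to right, this step is a 1,3-dipolar cycloaddition of a nitrile oxide to an alkene. The nitrile oxide is a chain of three atoms, C4, N7 and O2. A triple bond joins C4 to N7, and N7 bears a formal positive charge. O2 is joined to N7 by a single bond and bears a formal negative charge. The alkene partner is a fluorinated para-quinone: a six-membered carbon ring with two carbonyl groups and two carbon-carbon double bonds. One of these double bonds is C6-C3, and each of its carbons bears a hydrogen. The other double bond has fluorine on one carbon and hydrogen on the other. The carbonyl carbon next to C6 is bonded on its other side to the fluorine-bearing carbon, and the carbonyl carbon next to C3 is bonded on its other side to the ring carbon that bears hydrogen. The two ends of C6-C3 are therefore different atoms in the drawing. Two bonds form: C4-C6 joins the nitrile oxide carbon to one alkene carbon, and O2-C3 joins the oxygen to the other. C6-C3 drops to a single bond. C4-N7 is drawn as a triple bond in the nitrile oxide and as a double bond in the product. The product holds a new five-membered ring of C3, O2, N7, C4 and C6, fused to the six-membered ring along C6-C3. In this ring C4 bears the trifluoromethyl group, while C3 and C6 each keep a hydrogen and are drawn as stereocentres. N7 and O2 carry no formal charge there, and the fluorine-bearing double bond and both carbonyl groups are drawn unchanged. In this class two molecules meet at the saddle point; level, geometries and harmonic frequencies: B3LYP-D3(BJ)/def2-SVP; ideal gases, 298.15 K, 1 atm each; barriers count from the separated molecules. From electronic to Gibbs free energy a barrier adds three changes: zero-point energy, thermal enthalpy, and entropy times minus the temperature. In electronic energy 5.9 kcal/mol, in free energy 20.2 kcal/mol: this reaction's correction comes to +14.3 kcal/mol. By itself the entropy term is +14.2 kcal/mol: two molecules that moved freely are one unit at the saddle point, and that motion is now vibration. 1,460 reactions of the class are counted: their median correction is +13.2 kcal/mol, and four of five run from +11.6 kcal/mol to +14.5 kcal/mol; here it lies inside that range. Among these reactions a correction of +13.2 kcal/mol brought the electronic barrier to the one in free energy, within a margin of 1.6 kcal/mol, in at least four cases in five. For this reaction the sum is 19.1 kcal/mol, the computed barrier 20.2 kcal/mol: a gap of 1.1 kcal/mol, inside the margin.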